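`c1cc([C@H:6]([CH:2]=[CH2:9])[S:8][C:4]#[N:7])ccn1`

Let us look at C6 on the board: it carries the pyridine ring, a hydrogen, the vinyl group C2-C9 and the sulfur S8. S8 is bonded to C4, and C4 is triply bonded to N7. The terminal carbon C9 of the vinyl group has no bond to N7 yet. Here is the step as drawn: `c1cc([C@H:6]([CH:2]=[CH2:9])[S:8][C:4]#[N:7])ccn1>>c1cc(/[CH:6]=[CH:2]/[CH2:9][N:7]=[C:4]=[S:8])ccn1`. N7-C9 forms and S8-C6 breaks. C6-C2 rises to a double bond and C2-C9 drops to a single bond. C4 ends up doubly bonded to both N7 and S8, and the reacting atoms form a ring of six atoms at the transition state. As drawn, from left to right, this step is a [3,3]-sigmatropic rearrangement of an allylic cyanate or thiocyanate to an isocyanate or isothiocyanate.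

What should we look for on the way up? The forecaster reasoned that the pyridine ring on C6 would delocalize the cationic and radical-like character developing there. The forecaster expected this aryl group to bring the barrier below that of a plain allylic thiocyanate shift. For the energy of the whole step, the forecaster argued that the isothiocyanate connectivity was intrinsically the stabler one. It also expected the new trans double bond to gain conjugation with the pyridine ring, whereas the reactant's terminal alkene would be isolated. The forecaster concluded that the step would be noticeably exothermic.

Now we need numbers, and a convention for them. Unless something else is named, an energy here is an electronic energy at ωB97M-V/def2-TZVP on geometries from B3LYP-D3(BJ)/def2-SVP in the gas phase and a barrier is counted from the reactant at its lowest located minimum. For the climb to the saddle point, the calculation gives a 23.1 kcal/mol barrier at ωB97M-V/def2-TZVP//B3LYP-D3(BJ)/def2-SVP in the gas phase, in electronic energy, above the reactant at its lowest located minimum. The blind forecast of 24.0 kcal/mol for the barrier in electronic energy above the reactant at its lowest located minimum at ωB97M-V/def2-TZVP//B3LYP-D3(BJ)/def2-SVP in the gas phase turned out 0.9 kcal/mol too high, which counts as a hit.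

Next we keep the structures as they stand and change the method applied to them. With the saddle point and the minima on both sides kept as optimised at B3LYP-D3(BJ)/def2-SVP, the barrier in electronic energy above the reactant at its lowest located minimum in the gas phase comes to 12.7 kcal/mol at B3LYP-D3(BJ)/def2-SVP, 13.7 kcal/mol at B3LYP-D3(BJ)/def2-TZVP, 21.9 kcal/mol at M06-2X/def2-TZVP, 21.2 kcal/mol at ωB97X-D/6-311+G(d,p) and 23.1 kcal/mol at ωB97M-V/def2-TZVP. We can now take the methods one at a time, each against the method that made the geometries. For the wider basis on the same functional, set against B3LYP-D3(BJ)/def2-SVP, B3LYP-D3(BJ)/def2-TZVP//B3LYP-D3(BJ)/def2-SVP moves the barrier, counted from the reactant at its lowest located minimum, by 1.0 kcal/mol: the two values count as about the same; both barriers are in electronic energy in the gas phase. Moving to another functional, set against B3LYP-D3(BJ)/def2-SVP, M06-2X/def2-TZVP//B3LYP-D3(BJ)/def2-SVP raises the barrier, counted from the reactant at its lowest located minimum, by 9.2 kcal/mol; both barriers are in electronic energy in the gas phase. The remaining comparison is this one: set against B3LYP-D3(BJ)/def2-SVP, ωB97X-D/6-311+G(d,p)//B3LYP-D3(BJ)/def2-SVP raises the barrier, counted from the reactant at its lowest located minimum, by 8.5 kcal/mol; both barriers are in electronic energy in the gas phase.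

That leaves the question of where the step ends up. We reach a -7.3 kcal/mol reaction energy at ωB97M-V/def2-TZVP//B3LYP-D3(BJ)/def2-SVP in the gas phase, in electronic energy, between the minima at the two ends of the path. We also write down a -7.4 kcal/mol reaction energy at ωB97M-V/def2-TZVP//B3LYP-D3(BJ)/def2-SVP in the gas phase, in electronic energy, between the reactant and the product, each at its lowest located minimum. The geometry's own method gives a -16.5 kcal/mol reaction energy at B3LYP-D3(BJ)/def2-SVP in the gas phase, in electronic energy, between the minima at the two ends of the path. The blind forecast of -12.0 kcal/mol for the reaction energy in electronic energy between the reactant and the product, each at its lowest located minimum at ωB97M-V/def2-TZVP//B3LYP-D3(BJ)/def2-SVP in the gas phase turned out 4.6 kcal/mol too low.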